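How high is the barrier of `COC(=O)[C:5]1=[CH:1]C[CH:3]=[CH:6]1.CCC[CH:4]=[O:7]>>CCC[C@@H:4]1[C@@H:3]2C[C@@H:1]([C:5](C(=O)OC)=[CH:6]2)[O:7]1`, and what does its transition state look like?

On seeing nothing but these structures, the forecaster thought that the two ends of the carbonyl group would not bond alike. We will follow that line of thought from the drawing, and then set the calculation beside it, one item at a time.

The step drawn here, read from left to right, is a hetero-Diels-Alder reaction of a diene with a heterodienophile. Partner A is `COC(=O)[C:5]1=[CH:1]C[CH:3]=[CH:6]1`, which bears C1, C3, C5 and C6, and partner B is `CCC[CH:4]=[O:7]`, which bears C4 and O7.

Read the drawing atom by atom. The ring of partner A has five atoms: C1, C3, C5, C6 and a methylene group that joins C1 to C3. It holds two double bonds, C5-C1 and C3-C6, and the ester group stands on C5. Partner B has its carbonyl group between C4 and O7, and a propyl chain on C4. Two bonds form, C3-C4 and C1-O7, so C1 and C3 are the ring atoms that take up the carbonyl group. C5-C1, C3-C6 and C4-O7 each drop to a single bond, and C6-C5 rises to a double bond.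

With those atoms named, the reasoning can go on. The forecaster argued that C4 should be the electrophilic end of the carbonyl group. It reasoned that O7 would be a poor partner at the transition state. It thought that the lone pairs and the electronegativity of O7 would make the forming C1-O7 bond slow to develop. The forecaster expected the C3-C4 distance at the transition state to be distinctly shorter than the C1-O7 distance.

The forecaster judged the ester group on C5 unhelpful, since it should draw electron density out of the ring. It reasoned that the aldehyde would be electron-poor as well. It concluded that the two partners would be mismatched and that this mismatch would raise the barrier. It thought that an aldehyde without a catalyst would add only slowly to a diene. It pictured the transition state in a central position on the path. It expected both new bonds to be partly formed at that point. It expected the ring to have lost much of its conjugation and the carbonyl bond to be only partly lengthened.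

Now to the calculation, beginning with the geometry. The optimised saddle point has a single imaginary frequency of 540i cm-1, and the path has a single stage. This is the exo transition state, and its reacting atoms form a ring of six atoms.

Take the carbon-carbon bond. The optimised structure shows a C3-C4 distance of 2.02 Å at the transition state. The forecast of 2.05 Å for C3-C4 was 0.03 Å too long, which counts as a hit. The path closes with a C3-C4 distance of 1.57 Å at the product end of the path.

Now the oxygen end. Here the structure has a C1-O7 distance of 1.99 Å at the transition state. The forecast of 2.25 Å for C1-O7 was 0.26 Å too long. The finished bond has a C1-O7 distance of 1.45 Å at the product end of the path.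

Lengths are one way to look at the saddle point, and there is another. Charges are IAO charges and bond orders are Wiberg bond orders in the IAO basis, at B3LYP-D3(BJ)/def2-SVP. The two forming bonds stand at a C3-C4 bond order of 0.49 at the transition state and a C1-O7 bond order of 0.38. In the ring of partner A the structure has a C6-C5 bond order of 1.41, a C3-C6 bond order of 1.35 and a C5-C1 bond order of 1.33. The carbonyl bond has a C4-O7 bond order of 1.38. Measured against the whole path, C3-C4 has made 51% of its change in bond order, and C1-O7 has made 41% of its change in bond order. The two forming bonds have made 46% of their change in bond order on average. As to the position on the path, the blind forecast that the transition state would be central holds: the transition state is central.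

The motion across the saddle point can be read as well: C3-C4 makes up 66% of the stretching of the two forming bonds in the imaginary mode, and C1-O7 makes up 34% of the stretching of the two forming bonds in the imaginary mode.

Orbital levels come next, with the HOMO of partner A at -6.4 eV at B3LYP-D3(BJ)/def2-SVP and the LUMO of partner A at -1.4 eV at B3LYP-D3(BJ)/def2-SVP. Beside them stand the HOMO of partner B at -6.9 eV at B3LYP-D3(BJ)/def2-SVP and the LUMO of partner B at -0.7 eV at B3LYP-D3(BJ)/def2-SVP. The gap from the HOMO of partner A to the LUMO of partner B at B3LYP-D3(BJ)/def2-SVP, 5.6 eV, and the gap from the HOMO of partner B to the LUMO of partner A at B3LYP-D3(BJ)/def2-SVP, 5.5 eV, are about the same.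

Now the charges. Between the two molecules, partner A has given up 0.21 e of charge at the transition state, and partner B has taken up 0.21 e of charge at the transition state. On the carbonyl carbon the calculation has a charge of 0.28 e on C4 at the reactant end of the path and then a charge of 0.16 e on C4 at the transition state. Its oxygen carries a charge of -0.40 e on O7 at the reactant end of the path and then a charge of -0.46 e on O7 at the transition state. The ring atom that meets the oxygen has a charge of -0.09 e on C1 at the reactant end of the path and then a charge of 0.03 e on C1 at the transition state.

That leaves the energies, and one convention covers them: unless the sentence names something else, read every energy as enthalpy at ωB97M-V/def2-TZVP on geometries from B3LYP-D3(BJ)/def2-SVP in the gas phase and every barrier as measured from the separated molecules. Over the whole step the calculation has a reaction energy of -7.2 kcal/mol between the separate, relaxed molecules of the two sides, in enthalpy at ωB97M-V/def2-TZVP//B3LYP-D3(BJ)/def2-SVP in the gas phase.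

Reshaping the molecules for the transition state has its price, and the calculation names an electronic distortion energy of partner A of 22.8 kcal/mol at B3LYP-D3(BJ)/def2-SVP in the gas phase. Beside it stands an electronic distortion energy of partner B of 16.4 kcal/mol at B3LYP-D3(BJ)/def2-SVP in the gas phase. Opposite these two comes an electronic interaction energy of -20.6 kcal/mol between the two distorted partners at the transition state at B3LYP-D3(BJ)/def2-SVP in the gas phase.

The climb appears in one form as a barrier of 18.5 kcal/mol above the separated molecules, in electronic energy at B3LYP-D3(BJ)/def2-SVP in the gas phase. And the answer to your question is a barrier of 23.6 kcal/mol above the separated molecules, in enthalpy at ωB97M-V/def2-TZVP//B3LYP-D3(BJ)/def2-SVP in the gas phase. The blind forecast of 27.0 kcal/mol for the barrier in enthalpy above the separated molecules at ωB97M-V/def2-TZVP//B3LYP-D3(BJ)/def2-SVP in the gas phase was 3.4 kcal/mol too high.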